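`C[C:7](=[CH:4][CH-:3][N+:6](c1ccccc1Cl)=[CH2:8])[CH3:10]`

An ortho-chlorophenyl group sits on N6, next to the methylene carbon C8, and a second methyl group sits on C7, next to the methyl carbon C10. The reaction as drawn is `C[C:7](=[CH:4][CH-:3][N+:6](c1ccccc1Cl)=[CH2:8])[CH3:10]>>C[C:7](/[CH:4]=[CH:3]\[N:6](c1ccccc1Cl)[CH3:8])=[CH2:10]`.

As drawn, from left to right, this step is a [1,6] shift of hydrogen from a methyl group, cis to the dipole on the far carbon of the vinyl group, to the methylene end of a vinyl azomethine ylide, giving an N-methyl-1-aminodiene.

What is the molecule on the left? It is a single molecule that carries two formal charges of opposite sign, plus on N6 and minus on C3. H10 is one of the three hydrogens of C10, and C8 bears two hydrogens.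

What is the molecule on the right? It is again a single molecule, now with no formal charge on any atom. N6 is an amine nitrogen, and C8 is a methyl carbon with three hydrogens. C10 is a methylene end with two hydrogens, at the terminus of a diene whose C3-C4 double bond is drawn with N6 and C7 cis.

Which bonds are new and which are gone? The H10-C8 bond forms and the H10-C10 bond breaks. Along the chain, N6-C8 drops to a single bond and C7-C4 drops to a single bond. C10-C7 rises to a double bond, and C4-C3 rises to a double bond.

Throughout this class one molecule becomes another; both reaction energies are taken between the reactant and the product, each at its lowest located minimum, the reactant side's energy being taken off the product side's; the level is B3LYP-D3(BJ)/def2-SVP in the gas phase, for geometries and harmonic frequencies too.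

The correction of this step is +1.7 kcal/mol: its reaction energy is -24.2 kcal/mol in electronic energy and -22.5 kcal/mol with zero-point energy.

Zero-point energy is what vibrations hold even at absolute zero, and the correction is its change from the reactant side to the product side; the number of molecules stays the same, so no free motion is traded for vibration: the correction comes from vibrations that have grown stiffer or softer.

Taking every class together, over 17,607 computed steps in which one molecule becomes another, none larger than 26 non-hydrogen atoms, the corrections have 0.0 kcal/mol as their median, and four in five of them lie from -0.9 kcal/mol to +1.9 kcal/mol; a step of an unknown class can go by the rule by the count of molecules: its electronic reaction energy alone, with a margin of 1.9 kcal/mol.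

In this one class 127 steps are counted: median correction +1.0 kcal/mol, four fifths of them between +0.6 kcal/mol and +1.6 kcal/mol; this step's own correction lies over that range.

On a further step of the class the estimate of the reaction energy with zero-point energy is its electronic reaction energy plus 1.0 kcal/mol, with a margin of 0.6 kcal/mol, that range's farthest reach from its median, which covers at least four in five of the counted steps; the two margins come from how far the corrections scatter; the error of the level itself is in neither; the class's margin, 0.6 kcal/mol, is more than half of its median correction's 1.0 kcal/mol: the class's rule tells the sign of the correction rather than its size.

Here the rule by the count of molecules leaves -24.2 kcal/mol as it stands, and the calculation gives -22.5 kcal/mol: a gap of 1.7 kcal/mol, inside that rule's margin of 1.9 kcal/mol.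

With the class's median instead, -24.2 kcal/mol plus 1.0 kcal/mol makes -23.2 kcal/mol, 0.7 kcal/mol away from the computed -22.5 kcal/mol, outside the class's margin of 0.6 kcal/mol; here the class's rule comes nearer.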